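The bonds to be made and broken are named by their labels in `N#Cc1cc2c(c(c1)N(C)C)[n:4]cc(c2NCc1cc(Cl)c(cc1)OC)CO.[Br:1][CH2:5]C=C>>C([CH2:5][n+:4]1c2c(c(NCc3cc(Cl)c(OC)cc3)c(CO)c1)cc(C#N)cc2N(C)C)=C.[Br-:1]`: N4-C5 forms and C5-Br1 breaks. In kind, the step is an SN2 attack on an alkyl halide by a pyridine-type ring nitrogen.

What can be read off the drawing? In the substrate N4 is a ring nitrogen with two ring neighbours and no formal charge. C5 is the methylene carbon of the allyl bromide, bonded to Br1. In the products N4 carries C5 and a formal positive charge, and Br1 stands alone as bromide. The cyano, dimethylamino and hydroxymethyl groups keep their bonds as drawn.

That gives the bonds and leaves the height open. How high does the barrier lie? In which kind of energy? Counted from where? Does one saddle point carry one number, or several?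

A height needs a convention: the zero is the isolated molecules, in gas-phase electronic energy, where nothing else is named. Both energies and geometries were obtained with OrbMol v2 (a neural network potential). For this step the computation gives a 21.5 kcal/mol barrier above the separate molecules, in electronic energy. The path began from one starting conformer.

Can a sceptic stop at the bare electronic energy? The next kind of energy here is free energy, and its low modes need a definition. In the treatment after Grimme, each vibration's entropy lies between that of a harmonic oscillator and that of a free rotor, the softer the vibration the closer to the rotor, while zero-point energy and enthalpy stay harmonic. On the scale of free energy (298 K and 1 atm, Grimme's treatment of low modes), the barrier counted from the isolated molecules lies 14.7 kcal/mol higher than in electronic energy. The step then faces a 36.2 kcal/mol barrier above the isolated molecules, in free energy.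

One question remains open: does the number depend on the zero chosen for the two partners? Counting from the complex of both partners instead of the separate molecules adds 12.7 kcal/mol to the electronic barrier. The same saddle point carries a 34.2 kcal/mol barrier above the partners' complex, in electronic energy. Its free-energy counterpart is a 34.5 kcal/mol barrier above the complex of the two partners, in free energy. The potential approximates ωB97M-V in def2-TZVPD.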